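In `C/[C:9](N)=[C:3](/N)[N:8]=[C:6](N)N>>C[C:9]1(N)[C:6](N)(N)[N:8]=[C:3]1N`, one bond has to be made, C6-C9, and three have to change their order, C3-C9, C3-N8 and C6-N8. A class here gathers steps in which the same bonds change; in this step a carbon-carbon bond forms, a carbon-nitrogen single bond becomes a double bond, a carbon-carbon double bond becomes a single bond and a carbon-nitrogen double bond becomes a single bond; its fellow members are steps that start from one molecule, from a public data set, recomputed here. Membership goes by the changing bonds and by which of them share an atom, not by what else the molecule bears; the largest member has 10 non-hydrogen atoms. The reactant, `C/[C:9](N)=[C:3](/N)[N:8]=[C:6](N)N`, is an open chain of nine non-hydrogen atoms with no formal charge. Its reacting atoms lie in one unbranched run, C9, C3, N8, C6, drawn with a double bond at each end of the run and a single bond, C3-N8, between them. C9, at one end, bears a methyl group and an amino group. C3 bears one amino group. N8 bears no group of its own and has only its two neighbours in the run. C6, at the other end, bears two amino groups, which gives the chain four amino groups in all, three of them on the two terminal atoms of the run. In the product, `C[C:9]1(N)[C:3](N)=[N:8][C:6]1(N)N`, C6-C9 forms and joins the two ends of the run, closing a ring of four atoms. C3-C9 drops to a single bond, C3-N8 rises to a double bond and C6-N8 drops to a single bond. C9 and C6 now each carry four single bonds to non-hydrogen atoms, while C3 carries the one double bond of the ring, to N8. Electronic energies in the gas phase, barriers from the minimum at the reactant end of the path; both levels on geometries from B3LYP-D3(BJ)/def2-SVP. 39.5 kcal/mol at B3LYP/def2-SVP, 38.8 kcal/mol at B3LYP-D3(BJ)/def2-SVP: this step's barrier moves by -0.7 kcal/mol between the two. Over 289 steps of the class, computed alike, that change has a median of -0.3 kcal/mol; its middle eight tenths run from -0.8 kcal/mol to +0.1 kcal/mol: this step lies inside that span. In the median the class hardly moves, by -0.3 kcal/mol: what matters is the allowance; for a next step computed alike expect the barrier at B3LYP-D3(BJ)/def2-SVP within 0.5 kcal/mol of its barrier at B3LYP/def2-SVP plus the class's median: of the steps counted, eight of ten or more bear that out. This step's own barriers, 39.5 kcal/mol at B3LYP/def2-SVP and 38.8 kcal/mol at B3LYP-D3(BJ)/def2-SVP, differ by 0.7 kcal/mol; the class's median added gives a sum of 39.2 kcal/mol, 0.4 kcal/mol away: within the allowance. This step is itself among the 289 steps counted.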